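A: For this step, `FC(F)(F)[C:6]([C@H:4](F)[CH2:1][CH:2]=[CH2:8])=[CH2:9]>>FC(F)(F)/[C:6](=[CH:4]\F)[CH2:9][CH2:8][CH:2]=[CH2:1]`, how high is the barrier, and how much does the number depend on the level of theory?

B: Let us start with what has to happen. C8-C9 forms and C1-C4 breaks. Now read the rest off the two drawings. In the reactant, C4 carries the fluorine atom and C6 carries the trifluoromethyl group. C2-C1 rises to a double bond and C4-C6 rises to a double bond. C8-C2 drops to a single bond and C6-C9 drops to a single bond. The step drawn here, read from left to right, is a Cope rearrangement.

At the saddle point the reacting atoms form a ring of six atoms, and its shape is a boat. The saddle point and the minima on both sides were optimised at B3LYP-D3(BJ)/def2-SVP in the gas phase. Every other level is a single point on those geometries. That leaves three questions for you to keep in mind. How high is the barrier at each level? Where does the product stand relative to the reactant? And how far does each barrier lie from the one at the geometry's own level?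

Take the barrier first. Energies are given in electronic energy at B3LYP-D3(BJ)/def2-SVP in the gas phase and a barrier is counted from the reactant at its lowest located minimum, unless something else is named. Our starting value is a barrier that comes to 40.7 kcal/mol in electronic energy above the reactant at its lowest located minimum at B3LYP-D3(BJ)/def2-SVP in the gas phase. The levels come in pairs that share a functional, so we can walk through them pair by pair. The partner of the starting level yields a barrier that comes to 40.3 kcal/mol in electronic energy above the reactant at its lowest located minimum at B3LYP-D3(BJ)/6-31G(d)//B3LYP-D3(BJ)/def2-SVP in the gas phase. The next pair opens with a barrier that comes to 45.3 kcal/mol in electronic energy above the reactant at its lowest located minimum at M06-2X/6-31G(d)//B3LYP-D3(BJ)/def2-SVP in the gas phase. Its second member brings a barrier that comes to 45.7 kcal/mol in electronic energy above the reactant at its lowest located minimum at M06-2X/6-311+G(d,p)//B3LYP-D3(BJ)/def2-SVP in the gas phase. The remaining pair starts from a barrier that comes to 47.7 kcal/mol in electronic energy above the reactant at its lowest located minimum at ωB97X-D/6-311+G(d,p)//B3LYP-D3(BJ)/def2-SVP in the gas phase. Its second member comes with a barrier that comes to 47.3 kcal/mol in electronic energy above the reactant at its lowest located minimum at ωB97X-D/def2-TZVP//B3LYP-D3(BJ)/def2-SVP in the gas phase.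

Now the other end of the path, in the same order of levels. We begin with a 1.9 kcal/mol reaction energy in electronic energy between the reactant and the product, each at its lowest located minimum at B3LYP-D3(BJ)/def2-SVP in the gas phase. Its partner has a 1.8 kcal/mol reaction energy in electronic energy between the reactant and the product, each at its lowest located minimum at B3LYP-D3(BJ)/6-31G(d)//B3LYP-D3(BJ)/def2-SVP in the gas phase. The next pair opens with a 2.2 kcal/mol reaction energy in electronic energy between the reactant and the product, each at its lowest located minimum at M06-2X/6-31G(d)//B3LYP-D3(BJ)/def2-SVP in the gas phase. Beside it stands a 3.4 kcal/mol reaction energy in electronic energy between the reactant and the product, each at its lowest located minimum at M06-2X/6-311+G(d,p)//B3LYP-D3(BJ)/def2-SVP in the gas phase. The remaining pair starts from a 2.6 kcal/mol reaction energy in electronic energy between the reactant and the product, each at its lowest located minimum at ωB97X-D/6-311+G(d,p)//B3LYP-D3(BJ)/def2-SVP in the gas phase. Beside that stands a 2.0 kcal/mol reaction energy in electronic energy between the reactant and the product, each at its lowest located minimum at ωB97X-D/def2-TZVP//B3LYP-D3(BJ)/def2-SVP in the gas phase.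

You also asked how much the barrier depends on the level, so let us set each one against the geometry's own level, once more in that order. Within the opening pair, from B3LYP-D3(BJ)/def2-SVP to B3LYP-D3(BJ)/6-31G(d)//B3LYP-D3(BJ)/def2-SVP the barrier, counted from the reactant at its lowest located minimum, moves by 0.4 kcal/mol: the two values count as about the same; both barriers are in electronic energy in the gas phase. Turning to the next pair, from B3LYP-D3(BJ)/def2-SVP to M06-2X/6-31G(d)//B3LYP-D3(BJ)/def2-SVP the barrier, counted from the reactant at its lowest located minimum, rises by 4.6 kcal/mol; both barriers are in electronic energy in the gas phase. For its second member, from B3LYP-D3(BJ)/def2-SVP to M06-2X/6-311+G(d,p)//B3LYP-D3(BJ)/def2-SVP the barrier, counted from the reactant at its lowest located minimum, rises by 5.0 kcal/mol; both barriers are in electronic energy in the gas phase. In the remaining pair, from B3LYP-D3(BJ)/def2-SVP to ωB97X-D/6-311+G(d,p)//B3LYP-D3(BJ)/def2-SVP the barrier, counted from the reactant at its lowest located minimum, rises by 7.0 kcal/mol; both barriers are in electronic energy in the gas phase. And for its second member, from B3LYP-D3(BJ)/def2-SVP to ωB97X-D/def2-TZVP//B3LYP-D3(BJ)/def2-SVP the barrier, counted from the reactant at its lowest located minimum, rises by 6.6 kcal/mol; both barriers are in electronic energy in the gas phase.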